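The forecaster thought at once of a four-membered ring. I keep that in mind and read the structures for myself. The reactants are `CCC=O` and `N/C=C\O`. The product is `CCC(O)C(N)C=O`, one molecule. With labels the step is `C[CH2:3][CH:4]=O.N/[CH:7]=[CH:9]\O>>C[CH2:3][CH:9](O)[CH:7](N)[CH:4]=O`.

I list the changes. C3-C4 breaks. C3-C9 forms. C4-C7 forms. C3, C4, C7 and C9 make a ring of four atoms at the transition state. C4 carries the aldehyde oxygen. C7 carries the amino group. C9 carries the hydroxyl group. C3 is a methylene carbon next to a methyl group.

Now the forecast, step by step. The forecaster reasoned that a sigma bond adding to a double bond through four centres would find poor orbital overlap. It expected a very high barrier for that reason. The forecaster argued that the amino and hydroxyl groups would push lone-pair density into the double bond, and that the carbonyl group would leave C4 short of electrons. It thought that this polarisation would help only modestly. The forecaster expected C4-C7 to be the tighter of the two new contacts and C3-C9 the wider one. It held that stretching the strong bond between C3 and C4 would be the main cost. The forecaster reasoned that the product should lie below the reactants, since a sigma bond would replace a pi bond. It thought that this would pull the transition state toward the reactant side, and that the stretch needed in the old bond would pull it the other way. Weighing the two, the forecaster guessed a central transition state.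

Now the geometry. At the saddle point the calculation gives lengths of 2.35 Å for C3-C9 and 1.64 Å for C4-C7 and 1.94 Å for C3-C4 at the transition state. I set the two new contacts side by side: C4-C7 at the transition state, 1.64 Å, is shorter than C3-C9, 2.35 Å.

Next I want bond orders. A word on what they mean: bond orders are Wiberg bond orders in the IAO basis and charges are IAO charges, at B3LYP-D3(BJ)/def2-SVP on the data set's geometries. The calculation gives C4-C7 with a bond order of 0.76 at the transition state and C3-C9 with a bond order of 0.24. The breaking bond appears as C3-C4 with a bond order of 0.55. The former double bond appears as C9-C7 with a bond order of 1.08. On how far each new bond has come: C4-C7 stands at 78% of its change in bond order, and C3-C9 stands at 24% of its change in bond order. For the old bond, C3-C4 stands at 45% of its change in bond order. For the whole set, on average the three forming and breaking bonds stand at 49% of their change in bond order.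

I look at the charges on the ring. The calculation gives -0.34 e on C3 and 0.19 e on C4. On the other two ring atoms it gives -0.06 e on C7 and 0.21 e on C9.

Now energies. The convention comes before any of them: unless something else is named, an energy here is an electronic energy at B3LYP-D3/TZVP in the gas phase, and a barrier is counted from the separate reactants, each as the data set optimised it on its own. The energies are the RGD1 data set's own, at B3LYP-D3/TZVP; the set assigned the saddle point to this reaction with a trained classifier and reports no path followed from it at a DFT level; bond orders and charges are ours, at B3LYP-D3(BJ)/def2-SVP on the data set's geometries. For the forward direction the calculation gives a barrier of 56.9 kcal/mol in electronic energy at B3LYP-D3/TZVP in the gas phase (above the separate reactants, each as the data set optimised it on its own). For the balance of the two sides it gives a reaction energy of -21.7 kcal/mol in electronic energy at B3LYP-D3/TZVP in the gas phase (between the molecules of the two sides, each as the data set optimised it on its own). For the way back it gives a 78.6 kcal/mol reverse barrier in electronic energy at B3LYP-D3/TZVP in the gas phase (above the product as the data set optimised it on its own).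

I go through the guesses one at a time. On the height: the blind forecast of 65.0 kcal/mol for the barrier in electronic energy at B3LYP-D3/TZVP in the gas phase (above the separate reactants, each as the data set optimised it on its own) came out 8.1 kcal/mol too high. On the look of the saddle point: the blind forecast that the transition state would be central holds: the saddle point is central. On one new contact: the blind forecast of 2.25 Å for C3-C9 at the transition state came out 0.10 Å too short, which counts as a hit. On the other new contact: the forecast of 2.05 Å for C4-C7 came out 0.41 Å too long.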